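Start at the reactant end of the path, before any bond has started to change, with the scheme in front of you: `CCO[C:2](C)=[CH2:7].C[C:9](=[O:3])[O:8][OH:4]>>CCO[C@:2]1(C)[CH2:7][O:4]1.C[C:9]([OH:3])=[O:8]`. The step drawn here, read from left to right, is an epoxidation of an alkene by a peracid (the Prilezhaev reaction).

Two neutral molecules stand on the left. The alkene is `[CH2:7]=[C:2](C)OCC`, and its double bond joins C2 to C7. C7 is a plain methylene end, carrying two hydrogens besides its bond to C2. C2 is the substituted end: it carries a methyl group and an ethoxy group, whose oxygen is bonded straight to C2, and it has no hydrogen. The oxidant is `C[C:9](=[O:3])[O:8][OH:4]`, peracetic acid. Read along its chain from the methyl group: C9 carries that methyl group and a double bond to O3, a single bond joins C9 to O8, O8 is bonded to O4, and O4 holds H4. O4 is the end oxygen of the chain, and it is the atom that has to travel to the alkene.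

Now the bookkeeping. Three bonds form and two break. On the alkene side, C7-O4 forms and C2-O4 forms, and C7-C2 drops to a single bond. On the peracid side, O4-O8 breaks and O4-H4 breaks. H4 goes over to the carbonyl oxygen, where H4-O3 forms as a new bond. C9-O3 drops to a single bond, and O8-C9 rises to a double bond.

The right side of the scheme shows where every atom has gone. One product is `CCO[C@:2]1(C)[CH2:7][O:4]1`, the epoxide, with a three-membered ring of two carbons and one oxygen. In it C2 still carries its methyl and ethoxy groups, and its other two bonds go to O4 and C7. C7 still carries its two hydrogens. The other product is `C[C:9](=[O:8])[OH:3]`, acetic acid, in which C9 still carries its methyl group, O3 holds the former H4, and O8 is the carbonyl oxygen. All of these changes belong to the same step, and the path runs from its saddle point down to both ends.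

Counted from the complex of the two partners, the energies are electronic, at B3LYP-D3(BJ)/def2-SVP in the gas phase; how far a bond has come is measured by the share made of its change in Wiberg bond order from end to end of the path. 16.6 kcal/mol is the barrier, -53.6 kcal/mol the reaction energy. The saddle point in numbers: C7-O4 2.02 Å (bond order 0.35), C2-O4 2.44 Å (bond order 0.11), H4-O3 1.68 Å (bond order 0.13), O4-H4 1.00 Å (bond order 0.73) and O4-O8 1.82 Å (bond order 0.52). 23%: so far, on the mean, the several forming and breaking bonds have come at the saddle point; over 120 steps of the class, computed alike, the median is 28%, and the middle eight tenths run from 23% to 32%: this step lies at the lower edge of that span, within a point of its end. Up to a reaction energy of -52.6 kcal/mol, their median, these steps make up the more downhill half, with saddle points at a median of 27%; the other half at 29%: in this class the bonds have come less far at the saddle points of the more downhill steps; this step is of the more downhill half. Its class beside two others computed alike, in the order of their median reaction energies; each gives that median and the median of how far the bonds have come at the saddle points: this step's own class, 120 steps: -52.6 kcal/mol, 28%; 142 steps of the kind a loss of carbon dioxide from a beta-lactone ([2+2] cycloreversion to an alkene): -14.7 kcal/mol, 59%; 44 steps of the kind a loss of carbon dioxide from a 1,3,4-oxathiazol-2-one to a nitrile sulfide: +8.6 kcal/mol, 62%. Eight of ten or more of the steps of this step's class keep within 5 points of its median; allow for as much on a next step of the class; less far the more downhill that next step is.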